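In the step `C/[C:2]([CH:8]=O)=[C:7](/C)N>>C[CH:2]1[C:8](=O)[C:7]1(C)N`, with an aldehyde group on C2 and an amino group on C7, which bonds change, and what barrier does the calculation give for it?

In this step, as in every member of its class, a carbon-carbon bond forms, a carbon-hydrogen bond forms, a carbon-hydrogen bond breaks and a carbon-carbon double bond becomes a single bond; the members are steps that start from one molecule, all from a public data set and recomputed here. Of a structure only the changing bonds, and which of them have an atom in common, decide on membership; 9 non-hydrogen atoms is the largest member's size.

The reactant is an unsaturated aldehyde that also carries an amino group, and a carbon-carbon double bond joins C2 to C7. C2 bears a methyl group and the aldehyde carbon C8, which holds the carbonyl oxygen and H8. C7 bears a methyl group and the amino group, whose nitrogen carries two hydrogens. Two bonds form and one breaks. C8-H8 breaks and C2-H8 forms, which carries H8 from the aldehyde carbon to its neighbour. C7-C8 forms between the carbonyl carbon and the carbon with the amino group, and C7-C2 drops to a single bond. At the saddle point the reacting atoms form a ring of four atoms: C8, H8, C2 and C7. The product is a cyclopropanone, its three-membered ring closed by C7-C8: C8 is now a ketone carbon with no hydrogen, C2 bears the former H8 beside its methyl group, and C7 bears a methyl and an amino group.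

Geometries from B3LYP-D3(BJ)/def2-SVP; on them electronic energies in the gas phase, barriers from the minimum at the reactant end of the path. From M06-2X/def2-TZVP to ωB97M-V/def2-TZVP this step's barrier goes from 97.9 kcal/mol to 97.0 kcal/mol: by -0.9 kcal/mol. Of its class 53 steps are computed alike: for them that move has a median of -0.5 kcal/mol, and eight of ten lie between -2.0 kcal/mol and +0.8 kcal/mol: this step lies inside that span. Between M06-2X/def2-TZVP and ωB97M-V/def2-TZVP the class's median move is small, -0.5 kcal/mol: on a next step of this class computed alike it is the allowance that counts: 1.5 kcal/mol around the barrier at M06-2X/def2-TZVP with the median added, as in eight of ten or more of these steps. This step's own barriers, 97.9 kcal/mol at M06-2X/def2-TZVP and 97.0 kcal/mol at ωB97M-V/def2-TZVP, differ by 0.9 kcal/mol; once the median is added the distance is 0.4 kcal/mol (the sum: 97.4 kcal/mol): within the allowance. This step is itself among the 53 steps counted.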